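Which bonds change along `CC(=O)c1ccc([C:7]([S:6][CH2:8][CH:1]=[CH2:3])=[CH2:2])cc1>>CC(=O)c1ccc([C:7](=[S:6])[CH2:2][CH2:3][CH:1]=[CH2:8])cc1`, in what sequence, and how high is the barrier?

Start from the groups as drawn. C7 carries the benzene ring with the acetyl group at its para position, and it also carries S6 and a double bond to the methylene end C2. S6 carries C8, a methylene group joined to C1, and C1 holds a double bond to the methylene end C3. As drawn, from left to right, this step is a Claisen-type [3,3]-sigmatropic rearrangement of an allyl vinyl or allyl aryl ether, sulfide or amine.

Setting the two sides next to each other shows the bonds. C2-C3 forms and S6-C8 breaks. C7-S6 rises to a double bond and C2-C7 drops to a single bond. C8-C1 rises to a double bond and C1-C3 drops to a single bond. The ring and the acetyl group keep their bonds as drawn.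

The forecaster reasoned that the long and weak sulfur-carbon bond would give way readily. The forecaster expected S6-C8 to stretch while C2 and C3 were still apart, and it expected the breaking of S6-C8 to run ahead of the forming of C2-C3. It reasoned that both changes would pass through a single saddle point in one continuous stage. The forecaster thought the gain from the new carbon-sulfur double bond would be small next to the oxygen analogue, so the transition state should sit near the middle of the path. The forecaster expected the acetyl group on the ring to lower the barrier a little.

For the energies that come, barriers are counted from the minimum at the reactant end of the path; unless something else is named they are given in electronic energy, in the gas phase, at B3LYP-D3(BJ)/def2-SVP. For the bonds, by bond order is meant the Wiberg bond order in the IAO basis, by charge the IAO charge.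

On the computed path, with the eye on C2-C3 and S6-C8, 4% into the stretch of the path in which the bonds change, the electronic energy at B3LYP-D3(BJ)/def2-SVP in the gas phase stands at 6.7 kcal/mol above the minimum at the reactant end of the path; C2-C3 is 2.73 Å long (bond order 0.06), S6-C8 is 1.90 Å long (0.90).

Where does the transition state lie? The transition state comes at 46% of the stretch of the path in which the bonds change. The blind forecast that the transition state would be central holds: judged by how far the bond changes have come at the transition state, 47% on average (under 40% early, over 60% late), the transition state is central; the per cent of the stretch says where it lies on the way, which is another measure. The reacting atoms form a ring of six atoms there, in the chair form.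

And do the bonds change together or one after the other? C2-C3 reaches half of its change at 47% of the stretch of the path in which the bonds change, and S6-C8 reaches half of its change at 48% of that stretch. The blind forecast that S6-C8 would change before C2-C3 along the path stays open: the calculation does not settle it.

In how many stages does the path run? The forecast that the path would run in one stage holds: the path runs in one stage.

How high is the barrier? The calculation gives a 25.6 kcal/mol barrier in electronic energy above the minimum at the reactant end of the path at ωB97M-V/def2-TZVP//B3LYP-D3(BJ)/def2-SVP in the gas phase. Beside it stands an 18.8 kcal/mol barrier in electronic energy above the minimum at the reactant end of the path at B3LYP-D3(BJ)/def2-SVP in the gas phase. The blind forecast of 26.0 kcal/mol for the barrier in electronic energy above the minimum at the reactant end of the path at B3LYP-D3(BJ)/def2-SVP in the gas phase came out 7.2 kcal/mol too high.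

Then, at C2-C3 and S6-C8, 99% into the stretch of the path in which the bonds change, the electronic energy at B3LYP-D3(BJ)/def2-SVP in the gas phase stands at 0.1 kcal/mol above the minimum at the reactant end of the path; C2-C3 is 1.58 Å long (bond order 0.93), S6-C8 is 2.90 Å long (0.06). The point at 99% of that stretch is not the path's end: its energy stands 4.7 kcal/mol above the minimum at the product end of the path. The step has a -4.6 kcal/mol reaction energy in electronic energy between the minima at the two ends of the path at B3LYP-D3(BJ)/def2-SVP in the gas phase.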